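`CC[CH2:9][C@@H:3](C=O)[O:5][CH:2]=[O:8]>>CC/[CH:9]=[CH:3]/C=O.[O:5]=[CH:2][OH:8]`

`O=C[C@@H:3]([O:5][CH:2]=[O:8])[CH2:9]C(F)(F)F>>[OH:8][CH:2]=[O:5].O=C/[CH:3]=[CH:9]/C(F)(F)F`

The two reactions shown share their class: either one, taken from left to right as drawn, is an ester pyrolysis (syn elimination of an acid from a carboxylic or carbonic ester).

Both reactions have a single molecule on the left-hand side, a formate ester. In it, C2 carries O8 as its carbonyl oxygen and is joined through O5 to C3; C3 bears an aldehyde group and is bonded to C9, and C9 carries H9. The right-hand side of each reaction holds two molecules: formic acid, built from C2, O5, O8 and H9, and an unsaturated aldehyde, drawn trans about its C9-C3 double bond. The right-hand side has one new bond, H9-O8. Two bonds of the left-hand side are gone, H9-C9 and C3-O5. C9-C3 rises to a double bond, O5-C2 rises to a double bond, and C2-O8 drops to a single bond. The one group that is changed stands on C9: an ethyl group in the ethyl member, a trifluoromethyl group in the trifluoromethyl member. On the left-hand side it therefore sits directly on an atom whose bonds change, next to C3. On the right-hand side it stands on C9 of the unsaturated aldehyde, at the end of the new double bond, and formic acid carries no part of it.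

The four reaction energies are electronic energies, computed at B3LYP-D3(BJ)/def2-SVP; which member has the lower, that is the more negative, reaction energy is said only for differences above 1.0 kcal/mol; in the solvent model no structure is relaxed again: reactants and products stand as optimised in the gas phase; right-hand side less left-hand side, taken between the separate, relaxed molecules of the two sides: that is either member's reaction energy.

In the gas phase the ethyl member shows a reaction energy of 13.9 kcal/mol, the trifluoromethyl member one of 19.7 kcal/mol; the difference comes to 5.8 kcal/mol, and the lower value belongs to the ethyl member.

The reaction energies in a conductor-like polarizable continuum model of acetonitrile are 9.3 kcal/mol (the ethyl member) and 16.4 kcal/mol (the trifluoromethyl member): a difference of 7.1 kcal/mol, and the ethyl member lies lower.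

Run the trifluoromethyl member's reaction forwards and the ethyl member's backwards, on paper: the energy of that exchange is the trifluoromethyl member's reaction energy less the ethyl member's.

On going from the gas phase to the conductor-like model of acetonitrile the reaction energy of the ethyl member shifts by -4.6 kcal/mol, the one of the trifluoromethyl member by -3.3 kcal/mol; the difference between the two changes by 1.3 kcal/mol, from +5.8 kcal/mol to +7.1 kcal/mol.

For this class the count runs over 204 pairs, which draw on 220 reactions: 0.4 kcal/mol is the median size of a difference's change, 2.9 kcal/mol that of a reaction energy's shift; in eight pairs out of ten the change is 0.7 kcal/mol or less; a lower member can be named in the gas phase in 128 pairs: in the conductor-like model of acetonitrile the same member is lower in 115, the other in none, and the call is too close in 13; this pair was itself counted for the class.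

Given a further pair from this class, take the difference as it stands in the gas phase and use that value in the conductor-like model of acetonitrile: eight pairs out of ten stay within 0.7 kcal/mol; in 115 of the 128 ranked pairs the lower member stays the same; one reaction energy alone shifts by 2.9 kcal/mol in the median, at least double the 0.4 kcal/mol of a difference; the 0.7 kcal/mol reflects how the differences scatter, not how accurate the continuum model is.

In this pair the difference changes by 1.3 kcal/mol, outside the rule's 0.7 kcal/mol; the ranking is the same both times: the ethyl member lies lower in the gas phase and in the conductor-like model of acetonitrile.

How often such an estimate holds was counted on some computed cases of the class; for further cases it may hold less often.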